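`CC/[CH:2]=[N+:5](/C)[O-:8].C[C:6]#[C:3]C(F)(F)F>>CC[C@@H:2]1[N:5](C)[O:8][C:3](C(F)(F)F)=[C:6]1C`

`CC/[CH:2]=[N+:5](/C)[O-:8].CO[C:3]#[C:6]C>>CC[C@H:2]1[N:5](C)[O:8][C:3](OC)=[C:6]1C`

Taken from left to right as drawn, each of the two reactions is a 1,3-dipolar cycloaddition of a nitrone to an alkyne.

Same in both members: the nitrone on the left-hand side, with C2 double-bonded to N5, a positive formal charge on N5 and a negative one on O8. C2 carries an ethyl group and a hydrogen, N5 a methyl group. Beside the nitrone stands an alkyne, with the triple bond C6-C3 and a methyl group on C6. The trifluoromethyl member has the trifluoromethyl group on C3 of the alkyne; the methoxy member has the methoxy group there, bound through its oxygen. The right-hand side of each reaction is one molecule, a five-membered ring running C2, N5, O8, C3, C6 and back to C2. New on that side: the C2-C6 bond and the O8-C3 bond. Gone: the double bond C2-N5, which drops to a single bond, the triple bond C6-C3, now a double bond, and both formal charges. The changed group is on C3 on the right-hand side as well, now a ring atom: on each side it sits directly on an atom whose bonds change, and in the ring O8 and C6 are the neighbours of that atom.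

Lower means more negative or less positive, and a lower member is named only where the two differ by more than 1.0 kcal/mol; a reaction energy is, for both members, the difference between the separate, relaxed molecules of the two sides, left-hand side subtracted from right-hand side; the reaction energies compared are electronic ones, for the gas phase; structures are not part of the comparison: reactants and products are those optimised at B3LYP-D3(BJ)/def2-SVP for both levels.

The trifluoromethyl member's reaction energy at B3LYP-D3(BJ)/def2-SVP amounts to -48.2 kcal/mol, the methoxy member's to -56.7 kcal/mol: a difference of 8.5 kcal/mol, and the methoxy member lies lower.

At B3LYP-D3(BJ)/def2-TZVP the reaction energy of the trifluoromethyl member is -40.1 kcal/mol and that of the methoxy member -49.1 kcal/mol; the two differ by 9.0 kcal/mol, with the methoxy member the lower.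

Subtracting the trifluoromethyl member's reaction energy from the methoxy member's gives the energy of a formal exchange: the methoxy member's reaction forwards, the trifluoromethyl member's backwards.

Putting B3LYP-D3(BJ)/def2-TZVP in place of B3LYP-D3(BJ)/def2-SVP shifts the trifluoromethyl member's reaction energy by +8.1 kcal/mol and the methoxy member's by +7.6 kcal/mol; that takes the difference from -8.5 kcal/mol to -9.0 kcal/mol: a change of 0.5 kcal/mol.

For 482 counted pairs from 461 reactions of the class, 0.6 kcal/mol is the median size of a difference's change, 7.5 kcal/mol that of a reaction energy's shift; in eight pairs out of ten the change is 1.1 kcal/mol or less; a lower member can be named at B3LYP-D3(BJ)/def2-SVP in 315 pairs: at B3LYP-D3(BJ)/def2-TZVP the same member is lower in 285, the other in none, and the call is too close in 30; the pairs counted for the class include this pair.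

On a further pair from this class, estimate the difference at B3LYP-D3(BJ)/def2-TZVP by the one at B3LYP-D3(BJ)/def2-SVP; eight times out of ten the two lie within 1.1 kcal/mol; the lower member stays the lower in 285 of 315 pairs that can be ranked; for a single reaction energy the median shift is 7.5 kcal/mol: at least twice a difference's 0.6 kcal/mol; whether either level is right in itself, these counts do not say.

This pair's own difference changes by 0.5 kcal/mol between the two settings, within the rule's 1.1 kcal/mol; the ranking is the same both times: the methoxy member lies lower at B3LYP-D3(BJ)/def2-SVP and at B3LYP-D3(BJ)/def2-TZVP.

How often such an estimate holds was counted on some computed cases of the class; for further cases it may hold less often.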